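Notes for later: a series of four, one position varied. Start with the alkene. In `CC(C)(C)[CH:4]=[C:5](C)C`, C5 carries two methyl groups and C4 carries a hydrogen and a tert-butyl group. Both methyls on C5 and the hydrogen on C4 stand in every member. What varies is the other group on C4, which sits directly on a reacting atom, with C5 right next to it across the double bond. The partner in all four is `[N-:3]=[N+:2]=[O:9]`, with N3 at one end, N2 in the middle and O9 at the other end.

Drawn out for the tert-butyl member, the reaction is `[N-:3]=[N+:2]=[O:9].CC(C)(C)[CH:4]=[C:5](C)C>>CC(C)(C)[C@H:4]1[N:3]=[N:2][O:9][C:5]1(C)C`. Two bonds form, O9-C5 and N3-C4, and the reacting atoms make a ring of five atoms at the transition state. N3 bonds to the carbon with the varied group, O9 to the carbon with the two methyls. C5-C4 drops to a single bond, and O9-N2 drops to a single bond. The product is `CC(C)(C)[C@H:4]1[N:3]=[N:2][O:9][C:5]1(C)C`, a ring with C4, C5, O9, N2 and N3 as its five atoms.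

Now the other three alkenes. `CCOC(=O)[CH:4]=[C:5](C)C` has the ethoxycarbonyl group on C4, bonded through its carbonyl carbon. `CC(C)O[CH:4]=[C:5](C)C` has the isopropoxy group on C4, bonded through oxygen. `CC(C)C[CH:4]=[C:5](C)C` has the isobutyl group on C4, bonded through a methylene carbon. Sorting by the atom that touches C4: the tert-butyl, isobutyl and ethoxycarbonyl groups attach through carbon, the isopropoxy group through oxygen. Among the three carbon cases, the tert-butyl and isobutyl groups are saturated, and the ethoxycarbonyl carbon has a double bond to its own oxygen. Every member closes a ring of five atoms at the transition state, with N3 and O9 as the atoms that reach the alkene.

Open questions: how high is the barrier for each group on C4? Which other quantity changes from member to member along with it? How far have O9-C5 and N3-C4 come at the transition state, and where does the charge sit?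

Before any energy, the convention: the level here is ωB97M-V/def2-TZVP//B3LYP-D3(BJ)/def2-SVP in the gas phase and the kind of energy electronic energy, save where another is named; a barrier is measured from the separated molecules. Taking the tert-butyl and ethoxycarbonyl members side by side, the barrier in electronic energy above the separated molecules at ωB97M-V/def2-TZVP//B3LYP-D3(BJ)/def2-SVP in the gas phase for the tert-butyl member, 27.8 kcal/mol, and that for the ethoxycarbonyl member, 28.4 kcal/mol, are about the same. Now the isopropoxy member beside the isobutyl member: the barrier in electronic energy above the separated molecules at ωB97M-V/def2-TZVP//B3LYP-D3(BJ)/def2-SVP in the gas phase for the isopropoxy member, 29.3 kcal/mol, is higher than that for the isobutyl member, 27.8 kcal/mol. The spread across the members is a range of 1.5 kcal/mol between the lowest and the highest value of the barrier in electronic energy above the separated molecules at ωB97M-V/def2-TZVP//B3LYP-D3(BJ)/def2-SVP in the gas phase in the series. Beside it I note a range of 2.1 kcal/mol between the lowest and the highest value of the barrier in electronic energy above the separated molecules at B3LYP-D3(BJ)/def2-SVP in the gas phase in the series.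

Next quantity: the energy between the two sides of the reaction. What does each group on C4 do to it? In rising order of the reaction energy in electronic energy between the separate, relaxed molecules of the two sides at ωB97M-V/def2-TZVP//B3LYP-D3(BJ)/def2-SVP in the gas phase: the tert-butyl member, -16.0 kcal/mol; the isobutyl member, -14.7 kcal/mol, and the isopropoxy member, -13.8 kcal/mol, about the same; the ethoxycarbonyl member, -9.2 kcal/mol.

Now the transition state itself. By bond order is meant the Wiberg bond order in the IAO basis, by charge the IAO charge, at B3LYP-D3(BJ)/def2-SVP. Where on the path does each member's saddle point stand? The transition state of the ethoxycarbonyl member is central, and the transition state of the isopropoxy member is early. For the remaining two, the transition state of the isobutyl member is early, and the transition state of the tert-butyl member is early.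

How far have the two new bonds come? In the ethoxycarbonyl member, O9-C5 has covered 38% of the way to its product bond order at the transition state of the ethoxycarbonyl member, and N3-C4 has covered 44% of the way to its product bond order. Turning to the isopropoxy member, O9-C5 has covered 34% of the way to its product bond order at the transition state of the isopropoxy member, and N3-C4 has covered 43% of the way to its product bond order. The isobutyl member reads like this in the calculation: O9-C5 has covered 32% of the way to its product bond order at the transition state of the isobutyl member, and N3-C4 has covered 45% of the way to its product bond order. For the tert-butyl member, O9-C5 has covered 32% of the way to its product bond order at the transition state of the tert-butyl member, and N3-C4 has covered 44% of the way to its product bond order.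

Then charge, one atom at a time. C4 bears the varied group. What charge does it hold at the transition state? In rising order of the charge on C4 at the transition state: the ethoxycarbonyl member, -0.20 e; the tert-butyl member, -0.13 e, and the isobutyl member, -0.12 e, about the same; the isopropoxy member, 0.07 e. N3 is the atom bonding to C4. What charge does it hold there? In rising order of the charge on N3 at the transition state: the isopropoxy member, -0.22 e; the isobutyl member, -0.18 e, and the tert-butyl member, -0.18 e, about the same; the ethoxycarbonyl member, -0.15 e.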